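The reactant `C[C:9](C)=[C:4](N)/[CH:6]=[CH:1]/O` is an open chain of four reacting carbons, C9, C4, C6 and C1, drawn with alternating double and single bonds. C9 carries two methyl groups, C4 carries an amino group, C6 carries a hydrogen only, and C1 carries a hydroxyl group and a hydrogen. In the product `C[C:9]1(C)[C:4](N)=[CH:6][CH:1]1O` the same four carbons make up a four-membered ring. The chain ends are joined, so C9-C1 forms as a new bond. C4-C9 drops to a single bond. C4-C6 rises to a double bond. C1-C6 drops to a single bond. The amino group then stands on the ring double bond, the two methyl groups on a ring carbon with four single bonds, and the hydroxyl group on the ring carbon next to it. The reacting atoms at the transition state form a ring of four.

From the structures one would expect a single cyclic transition state, in which the two terminal carbons would turn in the same sense to let their lobes overlap. The forecaster reasoned that a small ring with one double bond would lie above the open conjugated chain, so that the transition state should be displaced toward the product side. It reasoned that the loss of conjugation and the twisting of the chain would largely be paid for by the saddle point. The forecaster thought that the amino and hydroxyl groups would ease the breaking of conjugation, and, mistakenly, that the two methyl groups on C9 should bring the chain ends together, when in fact they sit on one of those ends and crowd the approach of the other. The forecaster concluded that the effects it had assumed should bring the barrier below that of an unsubstituted chain. It expected a smooth path with no intermediate.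

Two conventions come ahead of the numbers. For the energies, barriers are counted from the minimum at the reactant end of the path; unless something else is named they are given in electronic energy, in the gas phase, at B3LYP-D3(BJ)/def2-SVP. For the bonds, by bond order is meant the Wiberg bond order in the IAO basis.

The path is followed from the reactant end, with the eye on the distance between the two chain ends. The calculation gives a starting picture in which at 1% of the stretch of the path in which the bonds change the electronic energy at B3LYP-D3(BJ)/def2-SVP in the gas phase is 16.6 kcal/mol above the minimum at the reactant end of the path, with C9-C1 at 2.65 Å (bond order 0.10). What to look at next is the top of the profile and where it stands within the bond changes. According to the calculation, the transition state lies at 54% of the stretch of the path in which the bonds change. On the position: the blind forecast that the transition state would be late does not hold: judged by how far the bond changes have come, the transition state is central. The height of the saddle point comes out of the calculation as a 32.3 kcal/mol barrier in electronic energy above the minimum at the reactant end of the path at B3LYP-D3(BJ)/def2-SVP in the gas phase. A single-point energy on the same geometry gives a 33.8 kcal/mol barrier in electronic energy above the minimum at the reactant end of the path at ωB97M-V/def2-TZVP//B3LYP-D3(BJ)/def2-SVP in the gas phase. On the height: the blind forecast of 35.0 kcal/mol for the barrier in electronic energy above the minimum at the reactant end of the path at B3LYP-D3(BJ)/def2-SVP in the gas phase came out 2.7 kcal/mol too high.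

Beyond the saddle point the question is how close the ring is to its final form and where the energy stands. The calculation shows that at 75% of the stretch of the path in which the bonds change the electronic energy at B3LYP-D3(BJ)/def2-SVP in the gas phase is 26.7 kcal/mol above the minimum at the reactant end of the path, with C9-C1 at 1.94 Å (bond order 0.72). On the shape of the path: the blind forecast that the path would run in one stage holds: the path runs in one stage.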